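Take a pencil and draw along with me. Here is the formyl member, written out with its atom labels: `O=C[C:8]([CH:2]=[CH2:4])=[CH2:1].c1cncc(C[CH:6]=[O:3])c1>>O=C[C:8]1=[CH:2][CH2:4][C@H:6](Cc2cccnc2)[O:3][CH2:1]1`. What sits on the reacting atoms? On one side you have the diene `[CH2:4]=[CH:2][C:8](=[CH2:1])C=O`, whose two ends are C1 and C4, both methylene carbons with nothing on them but hydrogen. The formyl group stands on C8, an inner carbon of the diene, and C8 is bonded directly to C1 and to C2. Between C8 and C4 lies C2, a carbon with one hydrogen. On the other side you have the aldehyde `[O:3]=[CH:6]Cc1cccnc1`, and its reacting atoms are C6 and O3, the two ends of the carbonyl. C6 carries a hydrogen and a methylene group that leads on to a pyridine ring.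

What has to happen? Look at the product, `O=C[C:8]1=[CH:2][CH2:4][C@H:6](Cc2cccnc2)[O:3][CH2:1]1`. Two bonds form: C4-C6 closes one link and C1-O3 closes the other. Count round the new ring in that product: C8, C2, C4, C6, O3, C1, six atoms, one of them oxygen. At the transition state the reacting atoms form a ring of six atoms as well. Inside the old diene and the carbonyl, C2-C8 rises to a double bond, while C4-C2, C8-C1 and C6-O3 each drop to a single bond.

All five members share this: the same aldehyde, the same two new bonds, the same ring size at the transition state. What differs, then? The group on C8. Beside the formyl diene, draw these four: the trifluoromethyl diene `[CH2:4]=[CH:2][C:8](=[CH2:1])C(F)(F)F`, the bromo diene `[CH2:4]=[CH:2][C:8](=[CH2:1])Br`, the methyl diene `[CH2:4]=[CH:2][C:8](=[CH2:1])C` and the chloro diene `[CH2:4]=[CH:2][C:8](=[CH2:1])Cl`. In every member the group stands on C8, and C8 itself takes up no new bond. Its neighbour C1 does, and C4 is reached from C8 through C2. Now sort the members by the atom that ties the group to C8. In the formyl, trifluoromethyl and methyl members that atom is a carbon; in the bromo and chloro members it is a halogen.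

What lies open? How high the climb is for each member, and which other quantity changes from member to member along with it. For all that comes now, note the setting, unless another is named: electronic energy, ωB97M-V/def2-TZVP//B3LYP-D3(BJ)/def2-SVP, the gas phase, with a barrier measured from the separated molecules. The members are compared by their exo transition states, and the endo ones are left out.

How high, then, is each climb? In rising order of the barrier in electronic energy above the separated molecules at ωB97M-V/def2-TZVP//B3LYP-D3(BJ)/def2-SVP in the gas phase: the formyl member, 20.7 kcal/mol; the trifluoromethyl member, 22.7 kcal/mol; the bromo member, 25.5 kcal/mol, and the chloro member, 25.9 kcal/mol, and the methyl member, 25.9 kcal/mol, about the same. What separates them? The calculation gives a range of 5.2 kcal/mol between the lowest and the highest value of the barrier in electronic energy above the separated molecules at ωB97M-V/def2-TZVP//B3LYP-D3(BJ)/def2-SVP in the gas phase in the series.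

Now take the whole reaction, from the separate molecules to the ring. What is each member's reaction energy? In rising order of the reaction energy in electronic energy between the separate, relaxed molecules of the two sides at ωB97M-V/def2-TZVP//B3LYP-D3(BJ)/def2-SVP in the gas phase: the formyl member, -32.9 kcal/mol; the trifluoromethyl member, -31.4 kcal/mol; the bromo member, -29.9 kcal/mol, and the methyl member, -29.7 kcal/mol, and the chloro member, -29.6 kcal/mol, about the same. Does the reaction energy go along with the barrier in this series? Among the five members, in every pair that differs in both, the lower barrier in electronic energy above the separated molecules at ωB97M-V/def2-TZVP//B3LYP-D3(BJ)/def2-SVP in the gas phase goes with the lower reaction energy between the separate, relaxed molecules of the two sides.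

Leave the energies for a moment and go to the geometry of the transition state. Which distances do you look at there? Take the two forming bonds. You read 2.11 Å for C4-C6 and 1.97 Å for C1-O3 at the transition state of the formyl member, then 2.08 Å for C4-C6 and 1.99 Å for C1-O3 at the transition state of the trifluoromethyl member, and 2.06 Å for C4-C6 and 2.02 Å for C1-O3 at the transition state of the bromo member. Two members remain, with 2.05 Å for C4-C6 and 2.06 Å for C1-O3 at the transition state of the methyl member and 2.05 Å for C4-C6 and 2.03 Å for C1-O3 at the transition state of the chloro member. Does the C1-O3 distance go along with the barrier? Among the five members, in every pair that differs in both, the lower barrier in electronic energy above the separated molecules at ωB97M-V/def2-TZVP//B3LYP-D3(BJ)/def2-SVP in the gas phase goes with the shorter C1-O3 distance at the transition state; in two further pairs the barrier differs though that distance does not.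

Turn to bond orders now: bond orders are Wiberg bond orders in the IAO basis, at B3LYP-D3(BJ)/def2-SVP. How far have the two forming bonds come at the transition state? On average the two forming bonds stand at 41% of their change in bond order at the transition state of the formyl member, and on average the two forming bonds stand at 42% of their change in bond order at the transition state of the trifluoromethyl member. Next, on average the two forming bonds stand at 42% of their change in bond order at the transition state of the bromo member; on average the two forming bonds stand at 41% of their change in bond order at the transition state of the methyl member; and on average the two forming bonds stand at 42% of their change in bond order at the transition state of the chloro member. Where on the path does that put the saddle point? The transition state is central in all five members.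

One quantity is left: how evenly do the two bonds change? Going through the members, the calculation has a synchronicity of 0.96 at the transition state of the formyl member, a synchronicity of 0.92 at the transition state of the trifluoromethyl member and a synchronicity of 0.89 at the transition state of the bromo member. For the remaining two you find a synchronicity of 0.85 at the transition state of the methyl member and a synchronicity of 0.89 at the transition state of the chloro member.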